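The reactant `C[N:3]([N:7]=O)[CH:8](C)[C:1](=O)O` carries four groups around its reacting atoms. N3 bears a methyl group, the nitroso nitrogen N7 and the carbon C8. C8 bears a hydrogen, a methyl group and the carboxyl carbon C1. N7 is doubly bonded to an oxygen, and C1 holds a carbonyl oxygen and a hydroxyl group. The products are the imine `C/[N:3]=[CH:8]/C` and the fragment `O=[N:7][C:1](=O)O`, in which N7 sits on C1. Read from the drawn structures, C1-N7 forms, C8-C1 breaks, N3-N7 breaks, and C8-N3 rises to a double bond. The reacting atoms N7, N3, C8 and C1 form a ring of four atoms at the transition state.

From the structures alone a forecaster reasoned as follows. The forecaster argued that a ring this small should make the passage costly. It reasoned that two sigma bonds would be given up for one sigma bond and one pi bond. The forecaster thought that a weak nitrogen-nitrogen bond and a lone pair on N7 within reach of the carbonyl carbon would ease the cost somewhat. On the sequence, the forecaster expected the attack of N7 on C1 to come first, and it expected N3-N7 to lengthen only afterwards. The forecaster inferred that the transition state should then look like the products and so be late. The forecaster concluded that attack followed by cleavage would give the path two distinguishable stages.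

Following the path needs two conventions. For the energies, the level is B3LYP-D3(BJ)/def2-SVP in the gas phase and the energies are given in electronic energy, unless something else is named; a barrier is counted from the minimum at the reactant end of the path. For the bonds, by bond order is meant the Wiberg bond order in the IAO basis, by charge the IAO charge.

The place to look at now is the middle of the stretch, where all three sigma bonds that form or break in the four-atom ring can be inspected side by side. There the calculation finds this situation: 50% into the stretch of the path in which the bonds change, the electronic energy at B3LYP-D3(BJ)/def2-SVP in the gas phase stands at 63.6 kcal/mol above the minimum at the reactant end of the path; C1-N7 is 1.91 Å long (bond order 0.39), C8-C1 is 1.98 Å long (0.44), N3-N7 is 1.60 Å long (0.76). The top of the profile is the next thing to locate, and the transition state comes at 52% of the stretch of the path in which the bonds change. The climb comes out as a 63.8 kcal/mol barrier in electronic energy above the minimum at the reactant end of the path at B3LYP-D3(BJ)/def2-SVP in the gas phase. A single-point energy on the same geometry yields a 64.8 kcal/mol barrier in electronic energy above the minimum at the reactant end of the path at ωB97M-V/def2-TZVP//B3LYP-D3(BJ)/def2-SVP in the gas phase. As to the height, the blind forecast of 48.0 kcal/mol for the barrier in electronic energy above the minimum at the reactant end of the path at B3LYP-D3(BJ)/def2-SVP in the gas phase lies 15.8 kcal/mol under the calculated value. On the location of the saddle point along the bond changes, the blind forecast that the transition state would be late does not hold: judged by how far the bond changes have come, the transition state is central.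

What remains is the timing of the individual bonds. For the carbon-carbon bond and the new carbon-nitrogen bond, along the path C8-C1 and C1-N7 change together. For the nitrogen-nitrogen bond set against the new bond, N3-N7 and C1-N7 are about equally far along at the transition state. The blind forecast that C1-N7 would change before N3-N7 along the path has the numbers leaning for it: the bond orders past the transition state put C1-N7 ahead, though not by enough on every measure for a firm call.

Beyond the saddle point the question is what still links the two fragments, so the same three contacts are worth reading again on the product side. In the computed path, 76% into the stretch of the path in which the bonds change, the electronic energy at B3LYP-D3(BJ)/def2-SVP in the gas phase stands at 53.5 kcal/mol above the minimum at the reactant end of the path; C1-N7 is 1.68 Å long (bond order 0.72), C8-C1 is 2.38 Å long (0.08), N3-N7 is 1.81 Å long (0.45). Concerning the overall form of the path, the blind forecast that the path would run in two stages does not hold: the path runs in one stage.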